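Here is the step on the board: `[C-:4]#[O+:1].N[N:2](N)[CH:8]=O>>N[N:2](N)[C:4](=[O:1])[CH:8]=O`. We begin with the groups. N2 carries two amino groups and a formyl group, whose carbon is C8, and C8 bears one hydrogen and its oxygen. Carbon monoxide brings C4, joined to O1 and to nothing else.

Now we read across the arrow. N2 and C8 are bonded on the left and apart on the right, with C4 standing between them. So C4-C8 forms, N2-C4 forms and N2-C8 breaks, all in the same step. C4-O1 is drawn as a triple bond on the left and as a double bond on the right.

We have the saddle point and the minima on both sides optimised at B3LYP-D3(BJ)/def2-SVP, and every other level here is a single point on those geometries. At the saddle point, three of the four labelled atoms form a ring, and a bond that changes lies outside it.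

How high is this saddle point? How far does the number differ from one level to the next? And what does the dispersion term do to it?

For the convention, energies are given in electronic energy at B3LYP-D3(BJ)/def2-SVP in the gas phase, unless something else is named, and a barrier is counted from the separated molecules. Our step has a barrier in electronic energy above the separated molecules at B3LYP-D3(BJ)/def2-SVP in the gas phase that comes to 50.2 kcal/mol.

Next come the single points, in the order that their names suggest. The first single point gives a barrier in electronic energy above the separated molecules at B3LYP/def2-SVP//B3LYP-D3(BJ)/def2-SVP in the gas phase that comes to 53.2 kcal/mol. The second brings a barrier in electronic energy above the separated molecules at ωB97M-V/def2-TZVP//B3LYP-D3(BJ)/def2-SVP in the gas phase that comes to 57.6 kcal/mol.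

Now the shifts, in the same order of levels. At B3LYP-D3(BJ)/def2-SVP, in electronic energy, the D3(BJ) dispersion term lowers the barrier, counted from the separated molecules, by 3.0 kcal/mol. For the remaining single point, set against B3LYP-D3(BJ)/def2-SVP, ωB97M-V/def2-TZVP//B3LYP-D3(BJ)/def2-SVP raises the barrier, counted from the separated molecules, by 7.3 kcal/mol, both in electronic energy in the gas phase.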